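What was in view before any calculation, and what was hidden? In view were the drawn structures and the bonds that change; hidden was every number. The step as drawn runs `C/[N+:9]([CH2-:2])=[CH:5]\C.CO[CH:7]=[CH2:8]>>CO[C@H:7]1[CH2:2][N:9](C)[C@H:5](C)[CH2:8]1`. As drawn, from left to right, this step is a 1,3-dipolar cycloaddition of an azomethine ylide to an alkene. Partner A is `[CH2-:2]/[N+:9](C)=[CH:5]/C`, which bears C2, C5 and N9, and partner B is `[CH2:8]=[CH:7]OC`, which bears C7 and C8.

Read the atoms first. N9 carries a methyl group and is drawn with a formal positive charge. It is bonded to C2, a methylene end with a formal negative charge, and by a double bond to C5, which bears a methyl group. In the other molecule C7 bears the methoxy group and is joined by a double bond to C8, a terminal methylene carbon. C5-C8 forms and C2-C7 forms, so a five-membered ring closes through C2, N9, C5, C8 and C7. C5-N9 drops to a single bond, and C8-C7 drops to a single bond. What must be known next is how much of this has happened at the transition state, at what distances and at what cost.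

What would a reader of these structures expect? The forecaster reasoned that C2, with no substituent, would be the more exposed and more electron-rich end. It reasoned that the methyl group on C5 would make that end slightly less reactive. The forecaster assumed that the methoxy group would push electron density onto C8 and leave C7 with the largest lobe of the accepting orbital. The forecaster concluded that the best donor end should meet the best acceptor carbon, with C2-C7 clearly the shorter bond at the transition state and C5-C8 the longer. The forecaster judged that the match between ylide and alkene would be moderate, since the alkene should be electron-rich itself. It reasoned from that match to a figure for the barrier above the complex of the two partners. The forecaster pictured both forming bonds as still long and both pi systems as only partly disrupted, which should put the transition state early on the path.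

Now the calculation, distances first. The optimised structure has a C5-C8 distance of 2.44 Å at the transition state, and the forecast of 2.45 Å for C5-C8 is 0.01 Å longer than the calculated value and counts as a hit. What of the second new bond? The same structure shows a C2-C7 distance of 2.56 Å; the forecast of 2.15 Å for C2-C7 is 0.41 Å shorter than the calculated value. The forecast that C2-C7 would be clearly the shorter of the two forming bonds does not hold: it is the longer. Against what can these distances be read? The path finishes with a C5-C8 distance of 1.55 Å at the product end of the path and a C2-C7 distance of 1.56 Å.

Distances alone leave the amount of bonding open, and that needs a second measure. Charges are IAO charges and bond orders are Wiberg bond orders in the IAO basis, at B3LYP-D3(BJ)/def2-SVP. The calculation assigns C5-C8 with a bond order of 0.24 at the transition state and C2-C7 with a bond order of 0.22. For the bonds inside the dipole and the alkene, the same structure has C5-N9 with a bond order of 1.34, C8-C7 with a bond order of 1.64 and C2-N9 with a bond order of 1.28. How much of the whole change do the new bonds represent? C5-C8 has made 20% of its change in bond order, and C2-C7 has made 19% of its change in bond order. The two forming bonds have made 20% of their change in bond order on average. The blind forecast that the transition state would be early holds: this is an early transition state. C5-C8 and C2-C7 are about equally far along at the transition state, and along the path the bonds change in one stage.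

What remains is energy, and energy needs a convention. Here the level is ωB97M-V/def2-TZVP//B3LYP-D3(BJ)/def2-SVP in the gas phase, energies are told in electronic energy and a barrier is measured from the complex of the two partners, save where something else is named. Start with the orbitals. Partner A brings the HOMO of partner A at -3.9 eV at B3LYP-D3(BJ)/def2-SVP and the LUMO of partner A at 0.1 eV at B3LYP-D3(BJ)/def2-SVP. Partner B brings the HOMO of partner B at -6.1 eV at B3LYP-D3(BJ)/def2-SVP and the LUMO of partner B at 0.7 eV at B3LYP-D3(BJ)/def2-SVP. The gap from the HOMO of partner B to the LUMO of partner A at B3LYP-D3(BJ)/def2-SVP, 6.3 eV, is larger than the gap from the HOMO of partner A to the LUMO of partner B at B3LYP-D3(BJ)/def2-SVP, 4.6 eV. Which way has charge moved once the partners meet? Partner A has given up 0.09 e of charge at the transition state, and partner B has taken up 0.09 e of charge at the transition state.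

What does reshaping each partner cost? The electronic distortion energy of partner A at B3LYP-D3(BJ)/def2-SVP in the gas phase, 5.0 kcal/mol, and that of partner B, 5.9 kcal/mol, are about the same. On the other side of the ledger stands an electronic interaction energy of -12.7 kcal/mol between the two distorted partners at the transition state at B3LYP-D3(BJ)/def2-SVP in the gas phase. The step as a whole comes with a -68.0 kcal/mol reaction energy at ωB97M-V/def2-TZVP//B3LYP-D3(BJ)/def2-SVP in the gas phase, in electronic energy, between the minima at the two ends of the path. How high, then, is the barrier itself? Keeping the structures of the saddle point and of the minima on both sides as B3LYP-D3(BJ)/def2-SVP gave them, the barrier in electronic energy above the complex of the two partners in the gas phase is 1.7 kcal/mol at B3LYP-D3(BJ)/def2-SVP, 1.4 kcal/mol at PBE0-D3(BJ)/def2-TZVP, 3.1 kcal/mol at ωB97X-D/6-311+G(d,p), 3.8 kcal/mol at ωB97X-D/def2-TZVP and 2.8 kcal/mol at ωB97M-V/def2-TZVP. The blind forecast of 13.0 kcal/mol for the barrier in electronic energy above the complex of the two partners at ωB97M-V/def2-TZVP//B3LYP-D3(BJ)/def2-SVP in the gas phase lies 10.2 kcal/mol over the calculated value.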